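Let us begin with the bonds that have to be made and broken, and you need the drawing for that: `C/[N+:6]([CH2-:2])=[CH:7]/C.C[C:4]#[C:5]c1ccoc1>>C[N:6]1[CH2:2][C:4](C)=[C:5](c2ccoc2)[C@H:7]1C`. C7-C5 forms, and C2-C4 forms. What about the bonds already there? C7-N6 drops to a single bond. C5-C4 is a triple bond on the left and a double bond on the right. Look at the substituents too: C4 carries a methyl group, C5 carries a five-membered ring with one oxygen atom, C7 carries a methyl group, and N6 carries another one. On the right you see a new five-membered ring made of N6, C2, C4, C5 and C7. As drawn, from left to right, this step is a 1,3-dipolar cycloaddition of an azomethine ylide to an alkyne.

Where does the calculation start? The saddle point and the minima on both sides were optimised at B3LYP-D3(BJ)/def2-SVP, and at that saddle point the reacting atoms form a ring of five atoms. Every other level you meet today is a single point on those same geometries. Two questions are open. How high is the barrier at each level, and how far apart do the levels put it? Unless something else is named, an energy here is an electronic energy at B3LYP-D3(BJ)/def2-SVP in the gas phase and a barrier is counted from the separated molecules.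

Take the shifts before the barriers themselves. Keep the geometries and change the level: in electronic energy in the gas phase, the change from B3LYP-D3(BJ)/def2-SVP to M06-2X/6-311+G(d,p)//B3LYP-D3(BJ)/def2-SVP raises the barrier, counted from the separated molecules, by 2.1 kcal/mol. Now take the other single-point level: in electronic energy in the gas phase, the change from B3LYP-D3(BJ)/def2-SVP to M06-2X/def2-TZVP//B3LYP-D3(BJ)/def2-SVP raises the barrier, counted from the separated molecules, by 3.9 kcal/mol.

And the barriers themselves, level by level? The barrier in electronic energy above the separated molecules in the gas phase, always with the saddle point and the minima on both sides as optimised at B3LYP-D3(BJ)/def2-SVP, comes to 0.9 kcal/mol at B3LYP-D3(BJ)/def2-SVP, 3.0 kcal/mol at M06-2X/6-311+G(d,p) and 4.8 kcal/mol at M06-2X/def2-TZVP.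

Now a different question: from which point do you count? Take the complex of the two partners as your starting point. From there the calculation has a barrier that comes to 7.7 kcal/mol in electronic energy above the complex of the two partners at B3LYP-D3(BJ)/def2-SVP in the gas phase. Counted from the complex of the two partners the barrier in electronic energy at B3LYP-D3(BJ)/def2-SVP in the gas phase is 6.8 kcal/mol higher than counted from the separated molecules. One caution: in a basis of this size each partner borrows the other's basis functions once the two are close, which lowers the complex and the transition state by a few kcal/mol against the separated molecules (basis-set superposition).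

Finally, the two ends of the step. What separates the reactants `[CH2-]/[N+](C)=C\C` and `CC#Cc1ccoc1` from the product `CC1=C(c2ccoc2)[C@@H](C)N(C)C1`? Start with a reaction energy that comes to -81.2 kcal/mol in electronic energy between the separate, relaxed molecules of the two sides at B3LYP-D3(BJ)/def2-SVP in the gas phase. Then take a reaction energy that comes to -80.6 kcal/mol in electronic energy between the separate, relaxed molecules of the two sides at M06-2X/6-311+G(d,p)//B3LYP-D3(BJ)/def2-SVP in the gas phase. And finish with a reaction energy that comes to -78.0 kcal/mol in electronic energy between the separate, relaxed molecules of the two sides at M06-2X/def2-TZVP//B3LYP-D3(BJ)/def2-SVP in the gas phase.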